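Which bonds have to be made and broken in `CC[C:8](=[O:4])/[CH:9]=[C:7](/C)[O:3][C:1](=O)c1ccc(F)cc1>>CC/[C:8]([O:4][C:1](=O)c1ccc(F)cc1)=[CH:9]/[C:7](C)=[O:3]`? O4-C1 forms and O3-C1 breaks. C1 is the carbonyl carbon of the fluorobenzoyl group, so the whole acyl group passes from one oxygen to the other.

What happens to the chain that carries those two oxygens? It runs O3, C7, C9, C8, O4, with three carbons between the oxygens. In the reactant, C7 is double-bonded to C9 and C8 is double-bonded to O4. C8-C9 rises to a double bond and C7-O3 rises to a double bond. O4-C8 drops to a single bond and C9-C7 drops to a single bond. So the chain keeps two double bonds, each in a new position.

Which atoms keep their partners? C9 stays bonded to both C7 and C8 and keeps its hydrogen. C7 keeps its methyl group and C8 its ethyl group. C1 keeps its own carbonyl oxygen and the aryl ring with its fluorine, and no atom of that ring is labelled.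

What separates the two ends, then? In the reactant, O3 is the ester oxygen and O4 the ketone oxygen; in the product the two have exchanged roles. The reactant is an enol ester whose ketone stands next to the ethyl group, and the product is an enol ester whose ketone stands next to the methyl group. Both sides hold the same atoms and neither carries a formal charge, so the two are isomers, and no other reagent appears in the reaction as drawn.

How high is the pass between these two structures?

No structure was relaxed in a solvent: each number there rests on single points at the gas-phase geometries and is set against the gas phase; energies are electronic, at B3LYP-D3(BJ)/def2-SVP, the barrier counted from the minimum at the reactant end of the path; 0.5 kcal/mol or less counts as about the same.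

For the transfer of C1 from O3 to O4, the calculation finds a barrier of 15.5 kcal/mol in the gas phase.

The conductor-like model raises the barrier by 0.3 kcal/mol in acetonitrile and raises it by 0.2 kcal/mol in toluene: both count as about the same as in the gas phase.

SMD leaves the barrier unchanged to the tenth of a kcal/mol in acetonitrile and leaves it unchanged to the tenth of a kcal/mol in toluene: both count as about the same as in the gas phase.

For each solvent the two continuum models, the conductor-like one and SMD, give barriers within 0.5 kcal/mol of each other.

By charge is meant the IAO charge.

The labelled atoms are C1, the carbonyl carbon of the acyl group, O3 and O4, the oxygens at the ends of the chain, and C7, C9 and C8, the carbons between them; the bonds that change at them are O4-C1, which forms, O3-C1, which breaks, and C7-O3, C8-C9, O4-C8 and C9-C7, which change order.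

The labelled atoms bear 0.13 e more charge, whatever its sign, at the transition state than at the reactant end of the path.

In every 100 steps computed alike whose labelled atoms bear over 0.10 e more charge, signs aside, at the transition state, acetonitrile in the conductor-like model lowers the barrier in 62, raises it in 17 and leaves it about the same in 21: this step belongs to the 21 with about the same barrier; in SMD acetonitrile leaves this step's barrier about the same.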